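The reactant is an allene whose terminal carbon bears two hydroxyl groups and whose other end carries a methyl group and a hydrogen; the product is drawn with a protonated carbon-oxygen double bond at a formally negative carbon, next to an enol carbon. The whole step reads `CC=[C:1]=[C:4]([OH:7])[OH:2]>>[H]/[O+:2]=[C-:4]\[C:1](=C/C)[OH:7]`. One hydroxyl group migrates between neighbouring carbons: O7-C1 forms and C4-O7 breaks, and these three atoms make up the ring at the transition state.

The Wiberg bond orders (IAO basis, at B3LYP-D3(BJ)/def2-SVP) of the bonds that change, each at the reactant end of the path, at the transition state and at the product end: O7-C1 0.08, 0.51, 1.02; C4-O7 1.02, 0.63, 0.03; C4-O2 1.02, 1.17, 1.45; C4-C1 1.77, 1.39, 1.11. A synchronicity of 1 would mean that the bonds that form or break (O7-C1 and C4-O7) have all gone through the same share of their change in bond order at the transition state; it is 0.92, and the bonds that only change their order are not counted in it.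

Atom by atom, the IAO charge, at B3LYP-D3(BJ)/def2-SVP, in e at the reactant end of the path, the transition state, the product end: O2 -0.49, -0.43, -0.34; C4 0.33, 0.04, -0.05; O7 -0.49, -0.46, -0.48; C1 -0.11, 0.17, 0.14. C4 is the allene terminus that holds both hydroxyl groups in the reactant and keeps only the oxygen O2 in the product, where the drawing places a formal negative charge on it; in the calculation, the largest shift toward negative charge among the labelled atoms on the way to the transition state is C4's: 0.29 e. C1 is the central allene carbon, doubly bonded on one side to C4 and on the other to the carbon that carries the methyl group, and it is the atom that receives the migrating hydroxyl group; on the way to the transition state C1 has become more positive by 0.28 e: the largest such shift among the labelled atoms. Of the whole shift in charge on the labelled atoms the larger part lies before the transition state. Added up over the changing bonds that end at one atom, the Wiberg orders at the reactant end of the path, at the transition state and at the product end come to: C4 (C4-O7, C4-O2 and C4-C1): 3.81, 3.19, 2.59, at the transition state neither lowest nor highest by as much as 0.10; C1 (O7-C1 and C4-C1): 1.85, 1.90, 2.13, at the transition state neither lowest nor highest by as much as 0.10. For the migration of the hydroxyl group across the three-membered ring the calculation finds a 75.9 kcal/mol barrier in electronic energy above the minimum at the reactant end of the path at ωB97M-V/def2-TZVP//B3LYP-D3(BJ)/def2-SVP in the gas phase.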